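Read the groups on the reacting atoms straight off the structures as drawn: `C[C:5](C(=O)C[CH2:7]N)=[O:6]>>C[C:5]1([OH:6])C(=O)C[CH:7]1N`. The steps of its class are taken from two public data sets and computed anew: those in which the same pattern of bonds between the same elements forms, breaks and changes in order.

Start at C5: what does it carry? It is a ketone carbon, doubly bonded to O6, with a methyl group on one side and a second ketone carbon on the other. So the reactant has two carbonyl groups side by side, and C5 belongs to the one at the methyl end of that pair. And C7, at the other end of the chain? It bears an amino group, a methylene neighbour and two hydrogens, one of them the named H7. That methylene carbon is bonded to the second ketone carbon, so two carbons stand between C5 and C7 along the chain. O6 bears no hydrogen in the reactant. No formal charge is drawn on any atom. The amino nitrogen, the methyl group and the second carbonyl group carry no label, and none of their bonds is on the list of changes.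

Which bonds change? Two bonds form and one breaks. The C7-H7 bond breaks. The O6-H7 bond forms, which places H7 on the oxygen. The C7-C5 bond forms, a new bond between the two labelled carbons. The C5-O6 bond drops to a single bond. How many atoms take part? Four: C5, O6, C7 and H7, and at the saddle point these reacting atoms form a ring of four atoms.

What is new in the product? A ring of four carbons, closed by C7-C5 and holding the second ketone carbon and the methylene carbon. C5 now bears a hydroxyl group beside its methyl group, and C7 bears its amino group and one hydrogen.

Counted from the minimum at the reactant end of the path: electronic energies, gas phase, geometries from B3LYP-D3(BJ)/def2-SVP throughout. -0.9 kcal/mol: by so much this step's barrier moves from B3LYP/def2-SVP, 90.6 kcal/mol, to B3LYP-D3(BJ)/def2-SVP, 89.7 kcal/mol. Its class, 95 steps computed alike, has a median of -0.5 kcal/mol for that change, with eight of ten from -1.4 kcal/mol to 0.0 kcal/mol: this step lies inside that span. A small median move, -0.5 kcal/mol: what counts on a next step of this class computed alike is the allowance, 0.9 kcal/mol around the barrier at B3LYP/def2-SVP with the median added: it held in eight of ten or more of these steps. This step's own sum, 90.1 kcal/mol, misses its barrier at B3LYP-D3(BJ)/def2-SVP by 0.4 kcal/mol: within the allowance; without the median added the miss is 0.9 kcal/mol; this step is itself among the 95 steps counted.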